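Where on its path does the saddle point of this step lie, `CC(C)O[C:8](=[O:1])[CH:10]=[C:9]=[O:4].C1COC([CH:3]=[O:6])O1>>CC(C)O[C:8]1=[CH:10][C:9](=[O:4])[O:6][C@@H:3](C2OCCO2)[O:1]1`, and how does that place it among steps of its kind?

Start with the bonds that have to be made: O1-C3 forms, and C9-O6 forms. As drawn, from left to right, this step is a [4+2] cycloaddition of an alpha-oxoketene with a carbonyl compound to a 1,3-dioxin-4-one.

Take the alpha-oxoketene, `CC(C)OC(=O)C=C=O`, whose labelled form is `CC(C)O[C:8](=[O:1])[CH:10]=[C:9]=[O:4]`. C9 is the ketene carbon, double-bonded to O4 on one side and to C10 on the other. C10 carries one hydrogen and joins the ketene unit to C8. C8 is the carbonyl carbon of an ester: O1 is its double-bonded oxygen, and its third neighbour is the oxygen of the isopropoxy group. The atoms of this partner that take part therefore run in a chain: O1, C8, C10, C9.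

Now the carbonyl compound, `[O:6]=[CH:3]C1OCCO1`, an aldehyde. C3 is double-bonded to O6 and carries one hydrogen. Its other neighbour is a carbon of a dioxolane ring, the one that stands between the two oxygens of that ring. This partner brings the pair C3 and O6.

Put the two partners together. O1, the ester carbonyl oxygen, bonds to the aldehyde carbon C3, and the ketene carbon C9 bonds to the aldehyde oxygen O6. No bond breaks in this step; double bonds give way. O1-C8 drops to a single bond, C10-C9 drops to a single bond, C3-O6 drops to a single bond, and C8-C10 rises to a double bond.

The product is `CC(C)O[C:8]1=[CH:10][C:9](=[O:4])[O:6][C@@H:3](C2OCCO2)[O:1]1`. Its new ring has six atoms: O1, C3, O6, C9, C10 and C8. C8 still bears the isopropoxy group and is now joined to O1 by a single bond and to C10 by a double bond. C10 keeps its hydrogen. C9 keeps O4 as a carbonyl oxygen and stands between C10 and O6. C3 stands between the ring oxygens O1 and O6, carries its hydrogen and the dioxolane ring, and is drawn as a defined stereocentre. The carbon of the dioxolane ring bonded to C3 also has two oxygens on it, so the product has two such carbons side by side.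

Counted from the complex of the two partners, the energies are electronic, at B3LYP-D3(BJ)/def2-SVP in the gas phase; how far a bond has come is measured by the share made of its change in Wiberg bond order from end to end of the path. The step has a barrier of 4.6 kcal/mol and a reaction energy of -16.6 kcal/mol. The saddle point in numbers: O1-C3 2.01 Å (bond order 0.27) and C9-O6 1.96 Å (bond order 0.30). The 91 steps of its class, computed alike, have a median of 24% for how far the two forming bonds have come at the saddle point, and eight of ten lie between 21% and 31%; here it is 29% on the mean: this step lies inside that span. These steps split at their median reaction energy, -23.1 kcal/mol: the more downhill half has its saddle points at a median of 23%, the other half at 27%: in this class the bonds have come less far at the saddle points of the more downhill steps; this step is of the less downhill half. Beside two other classes computed alike, from the most downhill on, each with its median reaction energy and the median of how far the bonds have come at its saddle points: a 1,3-dipolar cycloaddition of a nitrile imine to an alkyne, 151 steps: -107.7 kcal/mol, 15%; this step's class, 91 steps: -23.1 kcal/mol, 24%; a [2+2] cycloreversion of a cyclobutanone to a ketene and an alkene, 34 steps: +22.7 kcal/mol, 52%. Eight of ten or more of the steps of this step's class keep within 7 points of its median; allow for as much on a next step of the class; less far the more downhill that next step is.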